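Notes to self on this step. Start with what the forecaster could see: the two reacting molecules, the product, the bonds that change, the level and the medium. What could it not see? Any energy, length, bond order, charge or orbital from the calculation.

The step as drawn is `F/[CH:6]=[CH:7]/[CH:8]=[CH2:1].CC[C:2](C=O)=[CH2:4]>>CC[C@:2]1(C=O)[C@H:6](F)[CH:7]=[CH:8][CH2:1][CH2:4]1`.

As drawn, from left to right, this step is a Diels-Alder reaction.

Partner A is `[CH2:1]=[CH:8]/[CH:7]=[CH:6]/F`, which bears C1, C6, C7 and C8, and partner B is `[CH2:4]=[C:2](C=O)CC`, which bears C2 and C4.

Now read the labels. In partner A the chain runs C1, C8, C7, C6, with double bonds at C1-C8 and C7-C6, and the fluorine sits on C6. In partner B the double bond is C4-C2. C4 is a methylene end, and C2 holds the formyl group and the ethyl group. Two bonds form, C1-C4 and C6-C2, so a ring of six carbons closes in the product. C1-C8, C7-C6 and C4-C2 each drop to a single bond, and C8-C7 rises to a double bond. C2 ends up quaternary, with the fluorine-bearing C6 as its neighbour in the ring.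

The forecaster reasoned that C1-C4 would form ahead of C6-C2 since it would join two bare methylene carbons. It expected that bond to be fairly short at the transition state. C6-C2 should be long at that point since it would join a fluorine-bearing carbon to a carbon already holding two substituents. The forecaster argued that the aldehyde group would polarize the alkene and would make bonding at C2 the weaker event. The forecaster concluded that both new bonds would be well beyond normal lengths and that the transition state would be early. The barrier was expected to reflect a quaternary centre being built from a branched alkene and a fluorine-bearing partner.

Now the calculation. It reaches the saddle point with a single imaginary frequency of 422i cm-1, and the path runs in one stage. At that saddle point the reacting atoms form a ring of six atoms, and the arrangement is exo, with the formyl group s-cis to the C4-C2 double bond.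

Take the bond between the two methylene ends. The optimised structure has C1-C4 at 2.05 Å at the transition state, and the forecast of 2.15 Å for C1-C4 proved 0.10 Å too long, which counts as a hit.

Across the ring, the same structure has C6-C2 at 2.61 Å. The forecast of 2.45 Å for C6-C2 proved 0.16 Å too short. For scale, the path finishes with C1-C4 at 1.54 Å at the product end of the path and C6-C2 at 1.56 Å.

Keep the convention straight before going on: bond orders are Wiberg bond orders in the IAO basis and charges are IAO charges, at B3LYP-D3(BJ)/def2-SVP. The two new bonds show C1-C4 with a bond order of 0.47 at the transition state and C6-C2 with a bond order of 0.19. Within partner A the computed structure carries C8-C7 with a bond order of 1.34, C1-C8 with a bond order of 1.45 and C7-C6 with a bond order of 1.54. Partner B has C4-C2 with a bond order of 1.41.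

How far has each new bond come? C1-C4 stands at 46% of its change in bond order, and C6-C2 stands at 20% of its change in bond order. On average the two forming bonds stand at 33% of their change in bond order. The blind forecast that the transition state would be early holds: the transition state is early.

Now the sequence of the two bonds. Along the path C1-C4 changes before C6-C2. In the motion across the saddle point, C1-C4 makes up 82% of the stretching of the two forming bonds in the imaginary mode, and C6-C2 makes up 18% of the stretching of the two forming bonds in the imaginary mode.

Next, charge flow between the partners. Partner A has given up 0.12 e of charge at the transition state, and partner B has taken up 0.12 e of charge at the transition state. The orbitals to place beside that are the HOMO of partner A at -6.5 eV at B3LYP-D3(BJ)/def2-SVP and the LUMO of partner B at -1.9 eV at B3LYP-D3(BJ)/def2-SVP. The gap from the HOMO of partner A to the LUMO of partner B at B3LYP-D3(BJ)/def2-SVP, 4.6 eV, is smaller than the gap from the HOMO of partner B to the LUMO of partner A at B3LYP-D3(BJ)/def2-SVP, 6.1 eV.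

Energies from here on. The level is PBE0-D3(BJ)/def2-TZVP//B3LYP-D3(BJ)/def2-SVP in the gas phase, the energies are given in electronic energy and a barrier is counted from the separated molecules, unless something else is named. One cost at the saddle point is an electronic distortion energy of partner A of 16.5 kcal/mol at B3LYP-D3(BJ)/def2-SVP in the gas phase. The other is an electronic distortion energy of partner B of 12.9 kcal/mol at B3LYP-D3(BJ)/def2-SVP in the gas phase. Opposite these stands an electronic interaction energy of -18.2 kcal/mol between the two distorted partners at the transition state at B3LYP-D3(BJ)/def2-SVP in the gas phase. Over the whole step the calculation reaches a reaction energy of -44.5 kcal/mol between the separate, relaxed molecules of the two sides, in electronic energy at PBE0-D3(BJ)/def2-TZVP//B3LYP-D3(BJ)/def2-SVP in the gas phase.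

Two side checks on the medium come next. At B3LYP-D3(BJ)/def2-SVP, in electronic energy, the SMD (solvation model based on density) continuum model of toluene in place of the gas phase moves the barrier, counted from the separated molecules, by 0.3 kcal/mol: the two values count as about the same. At B3LYP-D3(BJ)/def2-SVP, in electronic energy, the SMD (solvation model based on density) continuum model of acetonitrile in place of the gas phase moves the barrier, counted from the separated molecules, by 0.3 kcal/mol: the two values count as about the same.

Final question: how high is the barrier? Level after level on the same structures (the saddle point and the minima on both sides, from B3LYP-D3(BJ)/def2-SVP), the barrier in electronic energy above the separated molecules in the gas phase reads 11.1 kcal/mol at B3LYP-D3(BJ)/def2-SVP, 19.8 kcal/mol at B3LYP/6-31G(d), 15.1 kcal/mol at ωB97X-D/def2-SVP, 19.0 kcal/mol at ωB97X-D/def2-TZVP and 12.9 kcal/mol at PBE0-D3(BJ)/def2-TZVP. The blind forecast of 22.0 kcal/mol for the barrier in electronic energy above the separated molecules at PBE0-D3(BJ)/def2-TZVP//B3LYP-D3(BJ)/def2-SVP in the gas phase proved 9.1 kcal/mol too high.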